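`Fc1ccc([NH2+:9][BH3-:6])cc1.[CH2:5]=[O:8]`

This case is best opened at the atoms that carry the transferred hydrogens, which sit on neighbouring centres of one molecule. In the left-hand molecule, N9 bears a phenyl ring with a fluorine para to it, and it bears two hydrogens, one of them H9. N9 is also joined to B6, which bears three hydrogens, one of them H6. As drawn, N9 has a formal positive charge and B6 a formal negative one. The second molecule is the smallest carbonyl compound: C5 carries two hydrogens and a double bond to O8, and no other group stands on either reacting atom. The reaction as drawn is `Fc1ccc([NH2+:9][BH3-:6])cc1.[CH2:5]=[O:8]>>Fc1ccc([NH:9][BH2:6])cc1.[CH3:5][OH:8]`. The step drawn here, read from left to right, is a transfer of two hydrogens from an amine borane to a carbonyl group.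

Reading across the arrow, H9 moves from N9 to O8, and H6 moves from B6 to C5. Two bonds form, H9-O8 and H6-C5, and two break, H9-N9 and B6-H6. C5-O8 drops to a single bond. N9 and B6 stay bonded to each other, N9 keeps its ring and one hydrogen, and B6 keeps two hydrogens. The formal charges of the left-hand molecule are gone on the right. The fluorinated ring carries no reacting atom. The drawing leaves open where the transition state lies, how high it stands and how far the bond changes have come there.

What follows is electronic energy at B3LYP-D3(BJ)/def2-SVP in the gas phase wherever nothing else is named, with each barrier counted from the complex of the two partners. Charges are IAO charges and bond orders are Wiberg bond orders in the IAO basis.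

The atoms to watch are H9, between N9 and O8, and H6, between B6 and C5: at 25% of the stretch of the path in which the bonds change the electronic energy at B3LYP-D3(BJ)/def2-SVP in the gas phase is 5.6 kcal/mol above the complex of the two partners, with H9-O8 at 1.57 Å (bond order 0.15), H6-C5 at 1.64 Å (0.22), H9-N9 at 1.06 Å (0.74), B6-H6 at 1.27 Å (0.73).

Where does the transition state lie? The transition state comes at 37% of the stretch of the path in which the bonds change.

How high does it stand? The calculation gives a barrier of 6.8 kcal/mol in electronic energy above the complex of the two partners at B3LYP-D3(BJ)/def2-SVP in the gas phase. Beside it stands a barrier of 11.3 kcal/mol in electronic energy above the complex of the two partners at ωB97M-V/def2-TZVP//B3LYP-D3(BJ)/def2-SVP in the gas phase.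

How far have the bond changes come at this saddle point? Judged by how far the bond changes have come at the transition state, 34% on average (under 40% early, over 60% late), the transition state is early; the per cent of the stretch says where it lies on the way, which is another measure. As for the profile, along the path the bonds change in one stage.

Then the bonds to read are H9-O8 and H6-C5 on the forming side, and H9-N9 and B6-H6 on the breaking side: at 98% of the stretch of the path in which the bonds change the electronic energy at B3LYP-D3(BJ)/def2-SVP in the gas phase is 18.5 kcal/mol below the complex of the two partners, with H9-O8 at 0.97 Å (bond order 0.81), H6-C5 at 1.11 Å (0.92), H9-N9 at 1.92 Å (0.06), B6-H6 at 2.13 Å (0.04).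

The point at 98% of that stretch is not the path's end: its energy stands 5.5 kcal/mol above the minimum at the product end of the path. The calculation arrives at a reaction energy in electronic energy between the minima at the two ends of the path at B3LYP-D3(BJ)/def2-SVP in the gas phase that comes to -24.0 kcal/mol.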